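`[BH3-:1][NH3+:9].COC[C:7](c1ccc(C#N)cc1)=[O:2]`

Which groups sit on the reacting atoms? B1 carries three hydrogens, H1 among them, and is bonded to N9. N9 also carries three hydrogens, H9 among them. C7 is double-bonded to O2 and carries a methoxymethyl chain and a benzene ring with a cyano group in the para position.

What does the drawing show? The reaction as drawn is `[BH3-:1][NH3+:9].COC[C:7](c1ccc(C#N)cc1)=[O:2]>>[BH2:1][NH2:9].COC[C@H:7](c1ccc(C#N)cc1)[OH:2]`.

The step drawn here, read from left to right, is a transfer of two hydrogens from an amine borane to a carbonyl group.

Which bonds change? H1-C7 and H9-O2 form, B1-H1 and H9-N9 break, and C7-O2 drops to a single bond.

What would one expect of the barrier from these structures? The forecaster reasoned that the para cyano group would pull electron density from C7 and make it a readier acceptor of the hydride. It thought that the methoxymethyl chain would withdraw electrons as well. The forecaster assumed that conjugation with the ring would cost something, but that the withdrawing groups would largely offset it.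

What would one expect of the reaction energy? The forecaster reasoned that two weak bonds on boron and nitrogen would give way to a strong carbon-hydrogen bond and a strong oxygen-hydrogen bond, but it was mistaken to call the breaking bonds weak, as each has a higher dissociation energy than the new benzylic carbon-hydrogen bond. On the forecaster's premise the exchange should be downhill, yet the alcohol would lose the conjugation with the ring and should give back part of the gain.

How high is the saddle point? Unless something else is named, an energy here is an electronic energy at ωB97M-V/def2-TZVP on geometries from B3LYP-D3(BJ)/def2-SVP in the gas phase, and a barrier is counted from the separated molecules. The calculation finds a barrier in electronic energy above the separated molecules at ωB97M-V/def2-TZVP//B3LYP-D3(BJ)/def2-SVP in the gas phase that comes to 5.1 kcal/mol. The blind forecast of 22.0 kcal/mol for the barrier in electronic energy above the separated molecules at ωB97M-V/def2-TZVP//B3LYP-D3(BJ)/def2-SVP in the gas phase was 16.9 kcal/mol too high.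

Does that number depend on the kind of energy? Zero-point energy brings a barrier in electronic energy with zero-point energy above the separated molecules at ωB97M-V/def2-TZVP//B3LYP-D3(BJ)/def2-SVP in the gas phase that comes to 4.0 kcal/mol. Enthalpy yields a barrier in enthalpy above the separated molecules at ωB97M-V/def2-TZVP//B3LYP-D3(BJ)/def2-SVP in the gas phase that comes to 3.2 kcal/mol. Free energy in its harmonic form gives a barrier in free energy (harmonic, 1 atm) above the separated molecules at ωB97M-V/def2-TZVP//B3LYP-D3(BJ)/def2-SVP in the gas phase that comes to 14.8 kcal/mol. The treatment of low modes then leaves a barrier in free energy (low modes after Grimme, 1 atm) above the separated molecules at ωB97M-V/def2-TZVP//B3LYP-D3(BJ)/def2-SVP in the gas phase that comes to 15.7 kcal/mol.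

What remains is the standard state. The standard state of a free energy for dissolved molecules is the reference concentration at which each species is counted, given as an amount of substance per volume. The harmonic treatment on this footing comes out as a barrier in free energy (harmonic, 1 M) above the separated molecules at ωB97M-V/def2-TZVP//B3LYP-D3(BJ)/def2-SVP in the gas phase that comes to 12.9 kcal/mol. The low-mode treatment on the same footing comes out as a barrier in free energy (low modes after Grimme, 1 M) above the separated molecules at ωB97M-V/def2-TZVP//B3LYP-D3(BJ)/def2-SVP in the gas phase that comes to 13.8 kcal/mol.

Where does the step lead? The path ends on a reaction energy in electronic energy between the minima at the two ends of the path at B3LYP-D3(BJ)/def2-SVP in the gas phase that comes to -15.1 kcal/mol. The step also shows a reaction energy in electronic energy between the minima at the two ends of the path at ωB97M-V/def2-TZVP//B3LYP-D3(BJ)/def2-SVP in the gas phase that comes to -18.1 kcal/mol. The calculation gives a reaction energy in electronic energy between the separate, relaxed molecules of the two sides at ωB97M-V/def2-TZVP//B3LYP-D3(BJ)/def2-SVP in the gas phase that comes to -23.1 kcal/mol. The blind forecast of -14.0 kcal/mol for the reaction energy in electronic energy between the separate, relaxed molecules of the two sides at ωB97M-V/def2-TZVP//B3LYP-D3(BJ)/def2-SVP in the gas phase was 9.1 kcal/mol too high.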